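`CC(=O)N(C)[C:9]1=[CH:8][CH2:3][C:6](=O)[O:2][CH2:7]1`

C3-C6 and C7-O2 are the two bonds that have to break, and no bond forms between atoms that start apart. The rest is bond order shifting around the ring. C3-C8 rises to a double bond. C9-C7 rises to a double bond, and so does O2-C6. C8-C9 drops to a single bond.

Now the molecule itself, for my own reference: `CC(=O)N(C)[C:9]1=[CH:8][CH2:3][C:6](=O)[O:2][CH2:7]1`. It is one six-membered ring with a single oxygen among its ring atoms and one ring double bond. Walking round from that oxygen: O2 is bonded to the carbonyl carbon C6 and to the methylene carbon C7. C6 also carries its carbonyl oxygen, outside the ring, and its remaining neighbour is the methylene carbon C3. C3 is joined to C8, which carries one hydrogen. C8 is double-bonded to C9, and C9 closes the ring through C7. So O2 and C6 make up the ester link of the ring, C3 and C7 flank that link, and C8 and C9 are the two alkene carbons opposite it.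

There is one substituent, and it sits on C9: a nitrogen bonded directly to the ring, carrying a methyl group and an acetyl group. C9 has no hydrogen. Its ring neighbours are C8 and C7.

Two molecules come out. C6 leaves with O2 and its carbonyl oxygen as carbon dioxide, `O=C=O`. The four remaining ring carbons stay joined as an open chain, running C7, C9, C8, C3: the diene `CC(=O)N(C)[C:9]([CH:8]=[CH2:3])=[CH2:7]`. C7 and C3 are its two methylene ends. The nitrogen group stays on C9, now an inner carbon of the diene, with its methyl and acetyl groups still on the nitrogen.

This reaction's class has a card, which rests on 34 reactions of our own computing; each is, as drawn, a retro-hetero-Diels-Alder loss of carbon dioxide from a 3,6-dihydro-2-pyranone to a diene, and has a path that joins its two ends; all of them start from a 3,6-dihydro-2-pyranone with a group at position 5. The level is ωB97M-V/def2-TZVP//B3LYP-D3(BJ)/def2-SVP in the gas phase, the energies are electronic, and a barrier counts from the minimum at the reactant end of the path. From 44.6 kcal/mol to 47.2 kcal/mol run the middle eight tenths of the card's barriers; the median of all is 46.3 kcal/mol. How far such an estimate carries, the members show: left out in turn and given the median of the others, they are missed by 0.8 kcal/mol on the mean; for 85% of them the estimate lies within two kcal/mol. This reaction's own estimate, made without it, is 46.3 kcal/mol. Calculated, the barrier is 46.4 kcal/mol. Against the card's middle eight tenths this barrier lies inside the span. The estimate missed by 0.1 kcal/mol, too low; that is smaller than the card's mean error of 0.8 kcal/mol. At the saddle point, for C3-C6 the card's middle eight tenths run from 1.77 Å to 1.82 Å, the card's estimate is 1.79 Å, the calculated length 1.79 Å; for C7-O2 the card's middle eight tenths run from 2.13 Å to 2.18 Å, the card's estimate is 2.16 Å, the calculated length 2.15 Å. The saddle point is central, judged by how far the bond changes have come.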